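`COC[C@@H:7]1[CH:2]=[C:9](C)[O:6]1`

A methoxymethyl group sits on C7 and a methyl group on C9 in the step drawn as `COC[C@@H:7]1[CH:2]=[C:9](C)[O:6]1>>COC/[CH:7]=[CH:2]/[C:9](C)=[O:6]`. The step drawn here, read from left to right, is a four-electron ring opening of a 2H-oxete. The reactant, `COC[C@@H:7]1[CH:2]=[C:9](C)[O:6]1`, is a four-membered ring of one oxygen and three carbons. C7 is its one saturated ring carbon, a stereocentre bearing a single hydrogen, and C2 bears a hydrogen as well. C9-C2 is drawn as the double bond of the ring. The product, `COC/[CH:7]=[CH:2]/[C:9](C)=[O:6]`, is an open-chain unsaturated ketone. One bond breaks and none forms between atoms that were apart: O6-C7 breaks, and the ring is gone. C9-C2 drops to a single bond. O6-C9 rises to a double bond, the carbonyl group of the ketone. C2-C7 rises to a double bond, drawn trans, with the methoxymethyl group at C7 standing across it from C9. On the product side C7 is no longer a stereocentre. A reaction energy here is the product side's energy less the reactant side's, taken between the reactant and the product, each at its lowest located minimum; throughout this class one molecule becomes another; the geometries, the harmonic frequencies and the energies all come from one level, B3LYP-D3(BJ)/def2-SVP in the gas phase. A correction of -0.8 kcal/mol leads from this step's reaction energy of -28.1 kcal/mol in electronic energy to -28.9 kcal/mol with zero-point energy. Zero-point energy is what vibrations hold even at absolute zero; no molecule is gained or lost here, so the correction reflects stiffer or softer vibrations, not more or fewer of them. Taking every class together, over 14,077 computed steps in which one molecule becomes another, none larger than 26 non-hydrogen atoms, 0.0 kcal/mol is the median correction, and from -0.9 kcal/mol to +1.8 kcal/mol lie four in five; where no class is known, nothing is added to the electronic reaction energy; keep a margin of 1.8 kcal/mol. Set apart as this class, 319 counted steps show a median correction of -0.5 kcal/mol, with -0.9 kcal/mol to -0.2 kcal/mol for four in five; this step lies inside that range. On a further step of the class the estimate of the reaction energy with zero-point energy is its electronic reaction energy less 0.5 kcal/mol, give or take 0.4 kcal/mol, that range's farthest reach from its median; a margin here is on the correction alone, not on the reaction energy's own accuracy. On this step the coarser rule adds nothing: -28.1 kcal/mol against -28.9 kcal/mol computed, 0.8 kcal/mol apart, inside the coarser rule's margin of 1.8 kcal/mol. By the class's median, -28.1 kcal/mol less 0.5 kcal/mol, the estimate for this step is -28.6 kcal/mol: a gap of 0.3 kcal/mol to the computed -28.9 kcal/mol, inside the class's margin of 0.4 kcal/mol; of the two the class's rule lands nearer.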